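`C[C:1]([CH:4]=[CH2:9])=[CH2:7].C/[CH:8]=[CH:2]/C=O`

Let us put both pairs on the board and read them as drawn. The diene is the same in each, `[CH2:9]=[CH:4][C:1](=[CH2:7])C`: a methyl group on C1, and methylene ends at C7 and C9. The alkene partner carries a methyl group on C8 in both pairs. What differs stands on C2: the formyl member brings `C/[CH:8]=[CH:2]/C=O`, and the nitro member brings `C/[CH:8]=[CH:2]/[N+](=O)[O-]`. The change sits directly on a reacting atom, a carbon that gains a new bond. Two bonds form, C9-C2 and C7-C8. C2-C8 drops to a single bond, as do C9-C4 and C1-C7, and C4-C1 rises to a double bond. Both pairs end in a ring of six atoms, `CC1=CC[C@H](C=O)[C@@H](C)C1` for the formyl member and `CC1=CC[C@@H]([N+](=O)[O-])[C@H](C)C1` for the nitro member. Both paths we compare are exo.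

What should that one group do? The forecaster reasoned that the regiochemistry and the surroundings of the forming bonds would be the same in both members. It expected the nitro group to pull electron density out of the double bond harder than the formyl group would. It reasoned that the empty orbital on C2 and C8 would then lie lower in the nitro member. The forecaster thought that the filled orbital of the diene would interact with that empty orbital more strongly. That better orbital match should reduce the barrier for the nitro member. The forecaster concluded that the nitro member would have the lower barrier, and it also guessed a size for the gap.

The level is ωB97M-V/def2-TZVP//B3LYP-D3(BJ)/def2-SVP in the gas phase and the energies are given in electronic energy, unless something else is named; a barrier is counted from the separated molecules. The blind forecast that the nitro member would have the lower barrier holds: the barrier in electronic energy above the separated molecules at ωB97M-V/def2-TZVP//B3LYP-D3(BJ)/def2-SVP in the gas phase for the nitro member, 17.5 kcal/mol, is lower than that for the formyl member, 19.7 kcal/mol. On the size of the gap, the blind forecast of 2.0 kcal/mol for the gap by which the nitro member would lie below the other, both barriers taken in electronic energy above the separated molecules at ωB97M-V/def2-TZVP//B3LYP-D3(BJ)/def2-SVP in the gas phase, came out 0.2 kcal/mol too small, which counts as a hit. In the calculation, going from one member to the other, the barrier in electronic energy above the separated molecules at ωB97M-V/def2-TZVP//B3LYP-D3(BJ)/def2-SVP in the gas phase of the formyl member lies 2.2 kcal/mol above that of the nitro member.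

Now we stand at each transition state and take the forming bonds one at a time. Bond orders are Wiberg bond orders in the IAO basis, at B3LYP-D3(BJ)/def2-SVP. The group stands on C2. The bond to ask about is C9-C2. The other forming bond is C7-C8, at the carbon that holds the methyl group. How far has each bond come in the two members? The two members are about the same in the mean share of their change in bond order that the two forming bonds have made, the share of its change in bond order that C9-C2 has made and the share of its change in bond order that C7-C8 has made, all at the transition state. Inside each member we set the two bonds against each other. C7-C8 is further along than C9-C2 at the transition state of the formyl member, and at the transition state of the nitro member, C7-C8 is further along than C9-C2. Where on the path do these saddle points stand? The transition state is early in both members. How evenly do the two bonds change? The synchronicity at the transition state of the formyl member, 0.70, is smaller than that at the transition state of the nitro member, 0.77. Then we follow each member to its product, where the reaction energy in electronic energy between the separate, relaxed molecules of the two sides at ωB97M-V/def2-TZVP//B3LYP-D3(BJ)/def2-SVP in the gas phase for the formyl member, -42.6 kcal/mol, is higher than that for the nitro member, -49.7 kcal/mol. We finish the board with a second pair of barriers: the barrier in electronic energy above the separated molecules at B3LYP-D3(BJ)/def2-SVP in the gas phase for the formyl member, 12.6 kcal/mol, is higher than that for the nitro member, 10.5 kcal/mol.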